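`O=[C:3]([N:1]=[N+:2]=[N-:9])[c:6]1ccccc1C(F)F`

Look first at the carbonyl carbon C3 of the starting azide. It carries the oxygen, the azide chain through N1, and the aryl ring through C6. The ring carbon next to C6 bears a difluoromethyl group. N1 is joined to N2, and N2 to the end nitrogen N9. The full reaction: `O=[C:3]([N:1]=[N+:2]=[N-:9])[c:6]1ccccc1C(F)F>>[N:9]#[N:2].O=[C:3]=[N:1][c:6]1ccccc1C(F)F`. The step drawn here, read from left to right, is a Curtius rearrangement. From the drawing, C6-N1 forms, and C6-C3 and N1-N2 break. C3-N1 rises to a double bond, and N2-N9 rises to a triple bond, which leaves as dinitrogen.

From these structures the forecaster reasoned that the azide would have to give up its linear shape and the aryl group would have to bend toward nitrogen. It expected the difluoromethyl group to draw electron density from the ring by induction, so the ring should migrate somewhat less readily. The forecaster thought the ortho position could also disturb conjugation between ring and carbonyl. The forecaster judged these effects to partly offset each other. The forecaster reasoned that the new nitrogen-nitrogen triple bond and the stable isocyanate should outweigh the lost carbon-carbon single bond and the azide. It expected the aryl ring to change that balance only slightly.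

Now for figures, and first their terms. Unless something else is named, an energy here is an electronic energy at ωB97M-V/def2-TZVP on geometries from B3LYP-D3(BJ)/def2-SVP in the gas phase, and a barrier is counted from the reactant at its lowest located minimum. How high is the climb to the saddle point? For this step the calculation gives a barrier in electronic energy above the reactant at its lowest located minimum at ωB97M-V/def2-TZVP//B3LYP-D3(BJ)/def2-SVP in the gas phase that comes to 30.0 kcal/mol. The blind forecast of 30.0 kcal/mol for the barrier in electronic energy above the reactant at its lowest located minimum at ωB97M-V/def2-TZVP//B3LYP-D3(BJ)/def2-SVP in the gas phase is exactly the calculated value and counts as a hit.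

That figure is bare electronic energy, and other kinds of energy can be quoted for the same saddle point. The first alternative is a barrier in electronic energy with zero-point energy above the reactant at its lowest located minimum at ωB97M-V/def2-TZVP//B3LYP-D3(BJ)/def2-SVP in the gas phase that comes to 26.7 kcal/mol. Next on the ladder is a barrier in enthalpy above the reactant at its lowest located minimum at ωB97M-V/def2-TZVP//B3LYP-D3(BJ)/def2-SVP in the gas phase that comes to 27.3 kcal/mol. Then comes a barrier in free energy (harmonic, 1 atm) above the reactant at its lowest located minimum at ωB97M-V/def2-TZVP//B3LYP-D3(BJ)/def2-SVP in the gas phase that comes to 25.9 kcal/mol. A different handling of the soft vibrations gives a barrier in free energy (low modes after Grimme, 1 atm) above the reactant at its lowest located minimum at ωB97M-V/def2-TZVP//B3LYP-D3(BJ)/def2-SVP in the gas phase that comes to 26.2 kcal/mol. The standard state says which reference a free energy refers to: a fixed pressure for a gas, a fixed molarity for a dissolved compound. On the other footing the calculation has a barrier in free energy (harmonic, 1 M) above the reactant at its lowest located minimum at ωB97M-V/def2-TZVP//B3LYP-D3(BJ)/def2-SVP in the gas phase that comes to 25.9 kcal/mol. The same saddle point then shows a barrier in free energy (low modes after Grimme, 1 M) above the reactant at its lowest located minimum at ωB97M-V/def2-TZVP//B3LYP-D3(BJ)/def2-SVP in the gas phase that comes to 26.2 kcal/mol.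

Now the method varies while the geometries stay put. With the saddle point and the minima on both sides kept as optimised at B3LYP-D3(BJ)/def2-SVP, the barrier in electronic energy above the reactant at its lowest located minimum in the gas phase comes to 38.7 kcal/mol at B3LYP-D3(BJ)/def2-SVP, 33.4 kcal/mol at B3LYP/6-31G(d), 35.6 kcal/mol at M06-2X/6-31G(d), 43.6 kcal/mol at PBE0-D3(BJ)/def2-SVP and 30.0 kcal/mol at ωB97M-V/def2-TZVP. One by one, set against B3LYP-D3(BJ)/def2-SVP, B3LYP/6-31G(d)//B3LYP-D3(BJ)/def2-SVP lowers the barrier, counted from the reactant at its lowest located minimum, by 5.3 kcal/mol, both in electronic energy in the gas phase. In the same way, set against B3LYP-D3(BJ)/def2-SVP, M06-2X/6-31G(d)//B3LYP-D3(BJ)/def2-SVP lowers the barrier, counted from the reactant at its lowest located minimum, by 3.1 kcal/mol, both in electronic energy in the gas phase. Set against B3LYP-D3(BJ)/def2-SVP, PBE0-D3(BJ)/def2-SVP//B3LYP-D3(BJ)/def2-SVP raises the barrier, counted from the reactant at its lowest located minimum, by 5.0 kcal/mol, both in electronic energy in the gas phase.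

Beyond the saddle point the step ends in `N#N` and `O=C=Nc1ccccc1C(F)F`. Its energy balance first appears as a reaction energy in electronic energy between the minima at the two ends of the path at B3LYP-D3(BJ)/def2-SVP in the gas phase that comes to -50.1 kcal/mol. Beside that stands a reaction energy in electronic energy between the minima at the two ends of the path at ωB97M-V/def2-TZVP//B3LYP-D3(BJ)/def2-SVP in the gas phase that comes to -57.6 kcal/mol. The third figure is a reaction energy in electronic energy between the separate, relaxed molecules of the two sides at ωB97M-V/def2-TZVP//B3LYP-D3(BJ)/def2-SVP in the gas phase that comes to -54.9 kcal/mol. The blind forecast of -40.0 kcal/mol for the reaction energy in electronic energy between the separate, relaxed molecules of the two sides at ωB97M-V/def2-TZVP//B3LYP-D3(BJ)/def2-SVP in the gas phase lies 14.9 kcal/mol over the calculated value.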